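Notes to self on this step. The forecaster had the structures, the bonds that change, the level, the medium and the question, and it had no number from the calculation. The step as drawn is `N[C:6](=O)[N:5](O)[CH:4]=[CH2:7]>>N[C:6](=O)[CH2:7]/[CH:4]=[N:5]/O`. Reading the left side: N5 carries the hydroxyl group and the carbamoyl carbon C6, which holds an amino group and a carbonyl oxygen, and C4 links N5 to the terminal alkene carbon C7. Reading across the arrow: C7-C6 forms, C6-N5 breaks, C4-N5 rises to a double bond and C7-C4 drops to a single bond. The reacting atoms C6, N5, C4 and C7 form a ring of four atoms at the transition state.

The forecaster reasoned that this was a shift of an acyl-type group across three atoms. It reasoned that such a thermal shift would be disfavoured for a plain alkyl group. The forecaster argued that an acyl carbon should do much better because its carbonyl pi system could accept electron density from the breaking bond. The amino group on C6 was thought to help the partly cationic migrating centre further. Even so, the forecaster judged that a four-centred arrangement with bonds breaking and forming in one go could not be cheap. The forecaster reasoned that the emerging carbon-nitrogen double bond should be a good thermodynamic sink. It assumed that the exothermicity would be moderate. The forecaster concluded that this exothermicity and a carbon spread between two sites of comparable bonding ability should put the transition state in the centre. It expected C6-N5 to be stretched and C7-C6 to be still long at that point.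

Now the calculation. One convention before any energy: unless something else is named, an energy here is an electronic energy at ωB97M-V/def2-TZVP on geometries from B3LYP-D3(BJ)/def2-SVP in the gas phase, and a barrier is counted from the minimum at the reactant end of the path. For this step, the barrier in electronic energy above the minimum at the reactant end of the path in the gas phase, always with the saddle point and the minima on both sides as optimised at B3LYP-D3(BJ)/def2-SVP, comes to 60.6 kcal/mol at B3LYP-D3(BJ)/def2-SVP, 63.1 kcal/mol at M06-2X/def2-TZVP and 61.0 kcal/mol at ωB97M-V/def2-TZVP. The blind forecast of 38.0 kcal/mol for the barrier in electronic energy above the minimum at the reactant end of the path at ωB97M-V/def2-TZVP//B3LYP-D3(BJ)/def2-SVP in the gas phase was 23.0 kcal/mol too low. The step closes with a reaction energy in electronic energy between the minima at the two ends of the path at ωB97M-V/def2-TZVP//B3LYP-D3(BJ)/def2-SVP in the gas phase that comes to -8.8 kcal/mol.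

On to the saddle point, which has a single imaginary frequency of 653i cm-1. Now the bond that breaks. The optimised structures have C6-N5 at 1.39 Å at the reactant end of the path and C6-N5 at 1.79 Å at the transition state. The forecast of 1.90 Å for C6-N5 was 0.11 Å too long, which counts as a hit. Next comes the forming bond, with C7-C6 at 1.54 Å at the product end of the path and C7-C6 at 2.12 Å at the transition state. The forecast of 2.10 Å for C7-C6 was 0.02 Å too short, which counts as a hit.

What remains is the look of the transition state. For what follows, charges are IAO charges and bond orders are Wiberg bond orders in the IAO basis, at B3LYP-D3(BJ)/def2-SVP. The migrating carbon carries 0.48 e on C6 at the reactant end of the path and 0.46 e on C6 at the transition state. The atom it leaves has 0.01 e on N5 at the reactant end of the path and -0.04 e on N5 at the transition state. The atom it goes to has -0.37 e on C7 at the reactant end of the path and -0.42 e on C7 at the transition state.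

Bond orders next. The two bonds around the migrating carbon show C7-C6 with a bond order of 0.39 and C6-N5 with a bond order of 0.53. The chain between them shows C4-N5 with a bond order of 1.55 and C7-C4 with a bond order of 1.32. In the motion of the saddle point, C7-C6 makes up 69% of the stretching of the two forming and breaking bonds in the imaginary mode, and C6-N5 makes up 31% of the stretching of the two forming and breaking bonds in the imaginary mode. As for progress, C7-C6 stands at 40% of its change in bond order at the transition state, and C6-N5 stands at 52% of its change in bond order. Over both, the two forming and breaking bonds have made 46% of their change in bond order on average. The blind forecast that the transition state would be central holds: this is a central transition state.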